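`[CH:3]#[N+:4][O-:9].CC(=O)O[C:1]1=[CH:2]CCCC1`

The ring where the bonds change has five atoms, C1, C2, C3, N4 and O9, and they belong to this step: `[CH:3]#[N+:4][O-:9].CC(=O)O[C:1]1=[CH:2]CCCC1>>CC(=O)O[C@@:1]12CCCC[C@@H:2]1[CH:3]=[N:4][O:9]2`. As drawn, from left to right, this step is a 1,3-dipolar cycloaddition of a nitrile oxide to an alkene. On the left, `[CH:3]#[N+:4][O-:9]` is the nitrile oxide: C3 carries one hydrogen and a triple bond to N4, N4 has the formal plus charge and O9 the formal minus charge. Its partner `CC(=O)O[C:1]1=[CH:2]CCCC1` is the alkene, a carbon ring of six atoms holding the double bond C2-C1. The acetate group stands on C1 through its ester oxygen, and C2 carries one hydrogen, so the two alkene carbons differ as drawn. On the right, `CC(=O)O[C@@:1]12CCCC[C@@H:2]1[CH:3]=[N:4][O:9]2` is a single molecule of two fused rings, the carbon ring and the new ring, which share C2-C1. Two bonds form: C3-C2 joins the nitrile carbon to the hydrogen-bearing alkene carbon, and O9-C1 joins the oxygen to the acetate-bearing one. No bond is lost outright: C3-N4 drops to a double bond and C2-C1 drops to a single bond. The product is drawn with no formal charges on N4 and O9. C1 ends up bearing two oxygens, O9 and the acetate oxygen, and C1 and C2 are both drawn as stereocentres. The two reaction energies told here are taken between the separate, relaxed molecules of the two sides, as the product side's energy less the reactant side's; everything here is at B3LYP-D3(BJ)/def2-SVP in the gas phase, the geometries and harmonic frequencies too; in this class two molecules become one. The correction of this step is +5.1 kcal/mol: its reaction energy is -46.7 kcal/mol in electronic energy and -41.6 kcal/mol with zero-point energy. Every vibration keeps some energy even at absolute zero, its zero-point energy; one molecule made from two has more vibrations than the two had together. Class aside, over 22,029 computed steps in which two molecules become one, none larger than 28 non-hydrogen atoms, +4.5 kcal/mol is the median correction, and from +3.4 kcal/mol to +5.6 kcal/mol lie four in five; so a step of no known class is estimated by its electronic reaction energy plus 4.5 kcal/mol, with 1.1 kcal/mol as the margin. That margin comes from the classes counted, most of them cycloadditions, and holds less often outside them. Counting this class alone, 1,539 steps give a median correction of +3.8 kcal/mol, four in five between +3.0 kcal/mol and +4.6 kcal/mol; this step lies over that range. For a further step of the class: add 3.8 kcal/mol to its electronic reaction energy to obtain the one with zero-point energy; margin 0.8 kcal/mol, that range's farthest reach from its median; what the margin covers is the correction's spread, not the error of a reaction energy. This step by the coarser rule: -42.2 kcal/mol, against -41.6 kcal/mol from the calculation, a gap of 0.6 kcal/mol, inside that rule's margin of 1.1 kcal/mol. The class's rule yields -46.7 kcal/mol plus 3.8 kcal/mol, that is -42.9 kcal/mol, and leaves 1.3 kcal/mol to the computed -41.6 kcal/mol: outside the class's margin of 0.8 kcal/mol; the nearer estimate is the coarser one. With the geometries unchanged, a better level, ωB97M-V/def2-TZVP, gives this step an electronic reaction energy of -54.1 kcal/mol.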